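`C[C@@:4]1(C(F)(F)F)[CH:1]=[CH:8][C:3]1=O`

Notes to self: read the drawing before anything else. C4 carries a methyl group and a trifluoromethyl group and has no hydrogen on it. One neighbour of C4 is C3, the carbonyl carbon, which holds the oxygen. The other neighbour is C1, which has one hydrogen and a double bond to C8. C8 also has one hydrogen and is joined to C3. The reactant is a four-membered ring with a carbonyl group and a ring double bond in it.

The step as drawn: `C[C@@:4]1(C(F)(F)F)[CH:1]=[CH:8][C:3]1=O>>C/[C:4](C(F)(F)F)=[CH:1]/[CH:8]=[C:3]=O`

The step drawn here, read from left to right, is an electrocyclic ring opening of a cyclobutenone to a vinylketene.

Reading the two sides against each other, C3-C4 breaks. C1-C4 rises to a double bond, C8-C1 drops to a single bond, and C3-C8 rises to a double bond. C3 keeps its oxygen and ends up as the central carbon of the ketene unit. C4 is drawn as a stereocentre on the left and as an alkene carbon on the right, with the methyl group and the trifluoromethyl group on it on both sides. The atoms to watch from here are C3, C4, C1 and C8, and the bond to follow is C3-C4.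

For these notes, unless the sentence names something else, read every energy as electronic energy at B3LYP-D3(BJ)/def2-SVP in the gas phase and every barrier as measured from the minimum at the reactant end of the path. The bond orders are of Wiberg's kind, in the IAO basis. Along the path the bonds change in one stage.

What length and bond order does C3-C4 have partway along the stretch in which the bonds change? The point at 26% of the stretch of the path in which the bonds change has an electronic energy at B3LYP-D3(BJ)/def2-SVP in the gas phase of 12.4 kcal/mol above the minimum at the reactant end of the path, with 1.79 Å for C3-C4 (bond order 0.75).

Which place on that stretch marks the middle of the change in C3-C4? C3-C4 reaches half of its change at 58% of the stretch of the path in which the bonds change.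

Where does the transition state lie? The transition state lies at 67% of that stretch.

And what length and bond order does C3-C4 have there? The point at 67% of the stretch of the path in which the bonds change has an electronic energy at B3LYP-D3(BJ)/def2-SVP in the gas phase of 25.6 kcal/mol above the minimum at the reactant end of the path, with 2.19 Å for C3-C4 (bond order 0.36).

At 67% of that stretch the path is not yet at its end: the energy there lies 30.3 kcal/mol above the minimum at the product end of the path. The step as drawn comes with a -4.7 kcal/mol reaction energy in electronic energy between the minima at the two ends of the path at B3LYP-D3(BJ)/def2-SVP in the gas phase.

How high is the barrier of this step? The climb comes out as a 25.6 kcal/mol barrier in electronic energy above the minimum at the reactant end of the path at B3LYP-D3(BJ)/def2-SVP in the gas phase, with a 29.0 kcal/mol barrier in electronic energy above the minimum at the reactant end of the path at ωB97M-V/def2-TZVP//B3LYP-D3(BJ)/def2-SVP in the gas phase beside it.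

How far has C3-C4 come at the transition state, going by its bond order? Early or late is judged here by the bond order: the breaking bond has come 63% of its way at the transition state (early under 40%, late over 60%), which makes it late; the place on the way, in per cent of the stretch, is a second measure.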